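The forecaster thought of a four-membered ring closure between two double bonds as soon as it saw the structures. I write the reaction down to keep the labels straight: `C/[N:4]=[N:5]\O.N[CH:7]=[O:3]>>C[N:4]1[O:3][CH:7](N)[N:5]1O`. To name the two molecules, partner A is `N[CH:7]=[O:3]`, which bears O3 and C7, and partner B is `C/[N:4]=[N:5]\O`, which bears N4 and N5. I read the drawing. N5 carries the hydroxyl group. N4 carries the methyl group. C7 carries the amino group and is double-bonded to O3. N5-C7 forms. N4-O3 forms. The product ring as drawn holds two nitrogens, one oxygen and one carbon.

Now the reasoning of the forecast. The forecaster reasoned that such a closure should be electronically unfavourable when both bonds grow evenly, so the two bonds should stand at different extents at the saddle point. It reasoned that C7 should be electrophilic and that the lone pair on N5 could attack it. The contact between N5 and C7 was therefore expected to be the tighter of the two. The forecaster judged the carbonyl oxygen to be a weak nucleophile toward an azo nitrogen, and it thought the nitrogen-oxygen bond would be weak. The contact between N4 and O3 was expected to be the wider one. The forecaster argued that the product would lie above the reactants, since two strong pi bonds would be given up for a small ring of weak bonds. It concluded that the saddle point should look like the product. The forecaster assumed that the gas phase would offer no help to charge separation, and it expected a large barrier.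

I turn to the calculation, geometry to begin with. I take the carbon-nitrogen contact. The optimised saddle point has N5-C7 measuring 1.59 Å at the transition state. The forecast of 1.78 Å for N5-C7 was 0.19 Å too long. I move to the other contact. In the same structure I find N4-O3 measuring 1.93 Å. On this distance, the forecast of 1.90 Å for N4-O3 was 0.03 Å too short, which counts as a hit.

Lengths alone tell me only part of it. I want to know how far each bond has come. One convention is needed here: the bond orders are of Wiberg's kind, in the IAO basis and the charges are IAO charges. With that fixed, N5-C7 has covered 83% of the way to its product bond order at the transition state. Next to it, N4-O3 has covered 51% of the way to its product bond order. Over the pair, the two forming bonds have made 67% of their change in bond order on average. As for where the saddle point sits along the path, the blind forecast that the transition state would be late holds: this is a late transition state.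

What remains is the height. I fix the terms of the energies: the level is B3LYP-D3(BJ)/def2-SVP in the gas phase and the energies are given in electronic energy, unless something else is named; a barrier is counted from the separated molecules. I split the climb into its parts. In the computed decomposition, the 38.5 kcal/mol of electronic energy to distort partner A, the 15.5 kcal/mol of electronic energy to distort partner B and the electronic interaction energy of 18.3 kcal/mol between them add up to the barrier of 72.3 kcal/mol in electronic energy above the separated molecules at B3LYP-D3(BJ)/def2-SVP in the gas phase. Regarding that height, the blind forecast of 42.0 kcal/mol for the barrier in electronic energy above the separated molecules at B3LYP-D3(BJ)/def2-SVP in the gas phase was 30.3 kcal/mol too low.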